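`c1(N2CCN[C@@H](C2)C)cnc(-c2[n:7][c:5]([N:3]3[CH2:8][CH2:10][C@H:9]([C@H:6]([CH2:1]3)[O:2]C)[NH:4]C(=O)c3c(Cl)c(Cl)c(C)[nH]3)sc2C(=O)O)cn1`

We begin at the ring that moves, C6-C1-N3-C8-C10-C9, in this molecule: `c1(N2CCN[C@@H](C2)C)cnc(-c2[n:7][c:5]([N:3]3[CH2:8][CH2:10][C@H:9]([C@H:6]([CH2:1]3)[O:2]C)[NH:4]C(=O)c3c(Cl)c(Cl)c(C)[nH]3)sc2C(=O)O)cn1`. On the board we mark N3 bonded to C5 of the thiazole, a methoxy group on C6 through O2, and an amide on C9 through N4. What happens here is a piperidine ring leaving its chair. We trace the motion around these atoms. A neural network potential named OrbMol v2 yielded both geometries and energies.

The forecaster began at N3, reasoning that its tie through C5 to the electron-poor thiazole ring left it almost flat and cheapened torsion about C1-N3 and C8-N3, making the ring slightly easier to distort than cyclohexane. It also judged that the thiazole group pressed on the equatorial hydrogens of C1 and C8 in the chair, and that twisting released part of this strain, pointing to a lower barrier and a lower end point. The pair on C6 and C9 struck it as the decisive feature, since the amide hydrogen on N4 seemed able to reach the gauche axial O2 in a weak contact worth keeping in the gas phase. It reasoned that a twist form retained a gauche relation between O2 and N4 even as the torsion C1-C6-C9-C10 changed, preserving most of that contact at a small price, while the axial methoxy shed its cross-ring contacts in compensation. It located the cost of the transition region in partial eclipsing along C6-C9 and placed both that region and the twist-boat a little below their cyclohexane counterparts. The remote aryl groups, it decided, played no part.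

We turn to the calculation. The potential approximates ωB97M-V with def2-TZVPD. In the chair, O2 on C6 is axial and N4 on C9 is equatorial. The path starts from this chair, which need not be the lower one. A chair stands at the start and a twist-boat at the end. The ring's puckering amplitude moves from 0.56 Å through 0.60 Å at the saddle to 0.76 Å. At the transition state the tilt about N3-C5, counted from flat, comes to about 0°. The zero is the starting minimum, in gas-phase electronic energy, except where stated. We find a barrier of 7.9 kcal/mol in electronic energy. The path started from a single initial conformer. The guess of 9.5 kcal/mol for the barrier in electronic energy came out 1.6 kcal/mol too high. The end lies 5.9 kcal/mol above the start in electronic energy. For end minus start in electronic energy the guess was 4.5 kcal/mol, 1.4 kcal/mol too low. The twist-boat sits behind a return barrier of 2.0 kcal/mol in electronic energy. The free energy of the step at 298 K comes to 5.1 kcal/mol. Beside these entries we write 7.5 kcal/mol as the free energy of activation at 298 K (low modes treated after Grimme). The opposite chair lies beyond this step and was left out.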